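On seeing `COc1cc(C)c[n:8]c1.C[C:6]1(C(F)(F)F)[O:2][O:5]1>>COc1cc(C)c[n+:8]([O-:2])c1.C[C:6](C(F)(F)F)=[O:5]`, the forecaster pictured the lone pair on N8 attacking O2, with O5 as the leaving group. As drawn, from left to right, this step is an oxidation of a pyridine at nitrogen to its N-oxide by a dioxirane. Partner A is `COc1c[n:8]cc(C)c1`, which bears N8, and partner B is `C[C:6]1(C(F)(F)F)[O:2][O:5]1`, which bears O2, O5 and C6.

What do the structures show as drawn? Partner A is a six-membered ring with N8 in it. Its methoxy group and its methyl group stand meta to N8, with one ring carbon between them. Partner B is a three-membered ring of C6, O2 and O5, and C6 also bears a methyl group and a trifluoromethyl group. N8-O2 forms, while O2-O5 and O2-C6 break. The product side shows N8 with a positive formal charge, bound to O2 with a negative one. C6 ends up as the carbon of a ketone, doubly bonded to O5.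

How easily should the two partners react? The forecaster judged that the trifluoromethyl group on C6 would make partner B a very electrophilic oxidant, and it mistakenly expected the same group to stabilise the departing ketone, though such a group in fact destabilises an adjacent carbonyl. The methyl group on the ring should donate electron density, and the methoxy group should not strongly deactivate the ring. The forecaster concluded that N8 would be a reasonably good nucleophile. A good nucleophile meeting so electrophilic an oxidant should give an easy step with an early transition state. The forecaster reasoned from this pairing to one figure for the barrier.

How far should the ring bonds stretch? At an early transition state, O2-O5 should be clearly stretched from its resting length. The forecaster thought that O2-C6 would give way only as the ring unravelled toward the carbonyl. It reasoned that this bond would still be essentially intact at the transition state and slightly longer than at rest.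

What does the calculation give for O2-O5? The saddle point shows a single imaginary frequency of 290i cm-1. The optimised structures have an O2-O5 distance of 1.50 Å at the reactant end of the path and an O2-O5 distance of 1.90 Å at the transition state. The forecast of 1.85 Å for O2-O5 was 0.05 Å too short, which counts as a hit.

And the other bond of the ring? Here the computed geometry shows an O2-C6 distance of 1.38 Å at the reactant end of the path and an O2-C6 distance of 1.43 Å at the transition state. The forecast of 1.47 Å for O2-C6 was 0.04 Å too long, which counts as a hit. On the nitrogen side, the path holds an N8-O2 distance of 1.84 Å and an N8-O2 distance of 1.28 Å at the product end of the path.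

Lengths give one measure and bond orders another, and the bond orders are of Wiberg's kind, in the IAO basis and the charges are IAO charges, at B3LYP-D3(BJ)/def2-SVP. How far have the bonds come? The transition state carries an N8-O2 bond order of 0.46 at the transition state, an O2-O5 bond order of 0.48 and an O2-C6 bond order of 0.86. N8-O2 stands at 37% of its change in bond order, and O2-O5 stands at 52% of its change in bond order. O2-C6 stands at 9% of its change in bond order, and on average the three forming and breaking bonds stand at 33% of their change in bond order. The blind forecast that the transition state would be early holds: this is an early transition state. Along the path the bonds change in one stage, and along the path O2-C6 lags behind O2-O5. The motion at the saddle point comes next: of the stretching of the three forming and breaking bonds in the imaginary mode, O2-C6 makes up 7%.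

Which way does charge flow between the partners? Partner A has given up 0.47 e of charge at the transition state, and partner B has taken up 0.47 e of charge at the transition state. At the nitrogen, the calculation pairs N8 with a charge of -0.27 e at the reactant end of the path with N8 with a charge of -0.02 e at the transition state. At the departing oxygen, the pair is O5 with a charge of -0.23 e at the reactant end of the path and O5 with a charge of -0.47 e at the transition state.

Which frontier orbitals face each other? Partner A offers the HOMO of partner A at -6.4 eV at B3LYP-D3(BJ)/def2-SVP, and partner B offers the LUMO of partner B at -1.4 eV at B3LYP-D3(BJ)/def2-SVP. The gap from the HOMO of partner A to the LUMO of partner B at B3LYP-D3(BJ)/def2-SVP, 5.0 eV, is smaller than the gap from the HOMO of partner B to the LUMO of partner A at B3LYP-D3(BJ)/def2-SVP, 7.5 eV.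

What does it take to bring the two partners into the shape of the saddle point? The question is now one of energy, and here the level is ωB97M-V/def2-TZVP//B3LYP-D3(BJ)/def2-SVP in the gas phase, the energies are given in free energy (harmonic, 1 atm) and a barrier is counted from the complex of the two partners, unless something else is named. The electronic distortion energy of partner B at B3LYP-D3(BJ)/def2-SVP in the gas phase, 27.5 kcal/mol, is larger than that of partner A, 1.6 kcal/mol. Against that stands an electronic interaction energy of -30.3 kcal/mol between the two distorted partners at the transition state at B3LYP-D3(BJ)/def2-SVP in the gas phase.

Where does the path end? The step as a whole comes to a reaction energy of -32.4 kcal/mol between the minima at the two ends of the path, in free energy (harmonic, 1 atm) at ωB97M-V/def2-TZVP//B3LYP-D3(BJ)/def2-SVP in the gas phase.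

How high is the barrier in the calculation? Level after level on the same structures (the saddle point and the minima on both sides, from B3LYP-D3(BJ)/def2-SVP), the barrier in free energy (harmonic, 1 atm) above the complex of the two partners in the gas phase reads 9.0 kcal/mol at B3LYP-D3(BJ)/def2-SVP, 10.3 kcal/mol at B3LYP/6-31G(d), 7.7 kcal/mol at B3LYP-D3(BJ)/def2-TZVP, 12.1 kcal/mol at PBE0-D3(BJ)/def2-TZVP and 18.6 kcal/mol at ωB97M-V/def2-TZVP. The blind forecast of 12.0 kcal/mol for the barrier in free energy (harmonic, 1 atm) above the complex of the two partners at ωB97M-V/def2-TZVP//B3LYP-D3(BJ)/def2-SVP in the gas phase was 6.6 kcal/mol too low.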